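`C[C:1]([O:7][C@H:6](c1ccco1)[CH:4]=[CH2:5])=[CH2:2]>>C[C:1](=[O:7])[CH2:2][CH2:5]/[CH:4]=[CH:6]/c1ccco1`

`C[C:1]([O:7][C@H:6](OC(F)(F)F)[CH:4]=[CH2:5])=[CH2:2]>>C[C:1](=[O:7])[CH2:2][CH2:5]/[CH:4]=[CH:6]/OC(F)(F)F`

Each of the two reactions drawn here, read from left to right, is a Claisen-type [3,3]-sigmatropic rearrangement of an allyl vinyl or allyl aryl ether, sulfide or amine.

Same core in both members: an ether with O7 in the middle. O7 joins two carbons. One is C1, which carries a methyl group and a double bond to the terminal methylene C2. The other is C6, which carries one hydrogen and the vinyl unit, with C4 attached to C6 and C5 as its terminal methylene. Reading along the chain, the reacting atoms are C2, C1, O7, C6, C4 and C5.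

Bond changes, the same for both members: C2-C5 forms and O7-C6 breaks; C1-O7 rises to a double bond, C6-C4 rises to a double bond, C2-C1 drops to a single bond and C4-C5 drops to a single bond.

The one group changed sits directly on C6, an end of the bond that breaks. The 2-furyl member has a furan ring there, attached through the ring carbon next to the ring oxygen. The trifluoromethoxy member has an oxygen there, and that oxygen carries a carbon with three fluorines.

Each product is a methyl ketone: O7 is now the carbonyl oxygen on C1, and the methylene carbons C2 and C5 link C1 to a trans double bond between C4 and C6, with the changed group still on C6.

Every barrier below is an electronic energy at B3LYP-D3(BJ)/def2-SVP; one set of geometries, from the gas phase, serves both media; for either member a barrier is the height above the reactant at its lowest located minimum; gaps of 1.0 kcal/mol or less are left uncalled.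

The barriers in the gas phase are 21.2 kcal/mol for the 2-furyl member and 29.4 kcal/mol for the trifluoromethoxy member: the two lie 8.2 kcal/mol apart, and the 2-furyl member has the lower barrier.

The 2-furyl member comes to a barrier of 18.5 kcal/mol in a conductor-like polarizable continuum model of acetonitrile, the trifluoromethoxy member to one of 28.0 kcal/mol, a gap of 9.5 kcal/mol with the 2-furyl member as the lower.

The change from the gas phase to the conductor-like model of acetonitrile moves the 2-furyl member's barrier by -2.7 kcal/mol and the trifluoromethoxy member's by -1.4 kcal/mol; the gap between the two, counted as the trifluoromethoxy member's barrier less the 2-furyl member's, changes from +8.2 kcal/mol to +9.5 kcal/mol, by 1.3 kcal/mol.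

For the 1,479 pairs counted in this class, which 1,517 reactions make up, a barrier's move has a median size of 1.3 kcal/mol, a gap's move one of 0.4 kcal/mol, and eight of ten gaps move by no more than 1.0 kcal/mol; the order that is called in the gas phase, in 855 pairs, stands in the conductor-like model of acetonitrile in 730, is turned round in 1 and is too close to call in 124; this pair is among those counted.

As for a further pair of this class, the gap in the conductor-like model of acetonitrile is usually found within 1.0 kcal/mol of the gap in the gas phase; a single barrier is another matter: its median move, 1.3 kcal/mol, is at least twice the gap's, 0.4 kcal/mol; how true the continuum model is lies outside these numbers.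

Worked on this pair: a move of 1.3 kcal/mol, beyond the 1.0 kcal/mol that eight of ten keep; and the order stands: the lower barrier is the 2-furyl member's in the gas phase and in the conductor-like model of acetonitrile.

How often such an estimate holds was counted on some computed cases of the class; for further cases it may hold less often.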